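Let us put on the board what the forecaster could see, and what it could see nothing of. It had the two drawings, `[CH2:8]=[C:6](N)[C:1]1(C)C[N:4]1[CH3:5]` and `C=NC/C(C)=C(/C)N`, the list of bonds that change, the level and the medium. It had no number from the calculation.

We read the drawings ourselves. In the reactant, C1 and N4 sit in a three-membered ring with one methylene carbon. C1 also carries a methyl group and C6. C6 bears an amino group and is doubly bonded to the terminal carbon C8. N4 carries the methyl carbon C5, and H5 is one of its hydrogens. Between reactant and product, C1-N4 breaks. C5-H5 breaks. C8-H5 forms. In the product C5-N4 rises to a double bond, C6-C1 rises to a double bond, and C8-C6 drops to a single bond. The reacting atoms H5, C5, N4, C1, C6 and C8 make a ring of six at the transition state.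

Now the forecast. The forecaster reasoned that opening the small ring should bring the barrier below that of a comparable hydrogen shift with no such ring. It thought that handing a hydrogen from one carbon to another around a six-membered arrangement would still cost a fair amount. The forecaster argued that the amino group on C6 should help C8 take up the hydrogen, and that the lone pair on N4 should feed the new imine. For the geometry it expected C1-N4 to be substantially lengthened yet not severed, since it thought that this bond should give way easily. It expected C5-H5 to be moderately stretched. The forecaster judged that the transition state would be central.

What does the saddle point look like? The calculation gives 1.45 Å for C8-H5 and 1.42 Å for C5-H5 and 1.98 Å for C1-N4 at the transition state. For the bond orders we need a convention: charges are IAO charges and bond orders are Wiberg bond orders in the IAO basis, at B3LYP-D3(BJ)/def2-SVP on the data set's geometries. On the three bonds that form or break, the calculation gives a bond order of 0.43 for C8-H5 at the transition state, a bond order of 0.47 for C5-H5 and a bond order of 0.40 for C1-N4. On how far each has come: C8-H5 stands at 45% of its change in bond order, and C5-H5 stands at 51% of its change in bond order. For the ring bond, C1-N4 stands at 58% of its change in bond order. Over all three, on average the three forming and breaking bonds stand at 51% of their change in bond order.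

How high is it? Here we need energies, and the convention is this: the level is B3LYP-D3/TZVP in the gas phase and the energies are given in electronic energy, unless something else is named; a barrier is counted from the reactant as the data set optimised it on its own. The energies are the RGD1 data set's own, at B3LYP-D3/TZVP; the set assigned the saddle point to this reaction with a trained classifier and reports no path followed from it at a DFT level; bond orders and charges are ours, at B3LYP-D3(BJ)/def2-SVP on the data set's geometries. The calculation gives a barrier of 46.2 kcal/mol in electronic energy at B3LYP-D3/TZVP in the gas phase (above the reactant as the data set optimised it on its own). Between the two sides it gives a reaction energy of -14.6 kcal/mol in electronic energy at B3LYP-D3/TZVP in the gas phase (between the molecules of the two sides, each as the data set optimised it on its own). For the way back it gives a 60.8 kcal/mol reverse barrier in electronic energy at B3LYP-D3/TZVP in the gas phase (above the product as the data set optimised it on its own).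

Now we go down the board guess by guess. On the height: the blind forecast of 30.0 kcal/mol for the barrier in electronic energy at B3LYP-D3/TZVP in the gas phase (above the reactant as the data set optimised it on its own) came out 16.2 kcal/mol too low. On the bond from the methyl carbon to the hydrogen: the blind forecast of 1.35 Å for C5-H5 at the transition state came out 0.07 Å too short, which counts as a hit. On the ring bond: the forecast of 2.10 Å for C1-N4 came out 0.12 Å too long, which counts as a hit. On the look of the saddle point: the blind forecast that the transition state would be central holds: the saddle point is central.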